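Which bonds have to be made and broken here? Start from the labelled drawing: `C[C@:5]1(C(F)F)[CH2:3][C:4](=O)[O:1]1>>C[C:5](C(F)F)=[CH2:3].O=[C:4]=[O:1]`. The step drawn here, read from left to right, is a loss of carbon dioxide from a beta-lactone ([2+2] cycloreversion to an alkene). Two bonds break, C3-C4 and C5-O1. And what is made? No new pair of atoms is joined: C3-C5 rises to a double bond, and O1-C4 rises to a double bond. What do you see in the reactant, `C[C@:5]1(C(F)F)[CH2:3][C:4](=O)[O:1]1`? O1, C4, C3 and C5 make up a four-membered ring. C4 is the carbonyl carbon, and C3 is a methylene carbon. C5 bears a methyl group and a difluoromethyl group, besides its bonds to O1 and C3. What comes out? You get the alkene `[CH2:3]=[C:5](C)C(F)F`, with C3 as its methylene end, and `O=[C:4]=[O:1]`, carbon dioxide, with C4 at its centre and O1 as one of its two oxygens.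
Barriers are told in electronic energy, at B3LYP-D3(BJ)/def2-SVP; the zero of every barrier is the reactant at its lowest located minimum; a solvent model enters by single points alone, on the geometries optimised in the gas phase. From the gas phase to a conductor-like polarizable continuum model of toluene this step's barrier goes from 38.3 kcal/mol to 37.4 kcal/mol: the change of medium shifts the barrier by -0.9 kcal/mol. Looking at all 172 counted steps of this class, the shift of the barrier has -2.1 kcal/mol as its median and -3.5 kcal/mol to -0.3 kcal/mol as the span of eight in ten; this step is one of the counted; it lies within that span. If a further step of this class is in question, its barrier in the gas phase less 2.1 kcal/mol stands for the one in the conductor-like model of toluene; the margin that goes with the estimate is 1.8 kcal/mol, the farthest that the span runs from its median; the margin is as wide as the shift scatters in the class and says nothing of a model's accuracy; with 1.8 kcal/mol of margin on 2.1 kcal/mol, eight cases of ten share the sign of the shift, while its size runs from -3.5 kcal/mol to -0.3 kcal/mol. Carried out on this step, the rule gives 38.3 kcal/mol less 2.1 kcal/mol, that is 36.2 kcal/mol; the calculation in the conductor-like model of toluene gives 37.4 kcal/mol, and that leaves 1.2 kcal/mol, inside the margin; with nothing taken off the gap would be 0.9 kcal/mol: on this step the rule does worse than leaving the barrier as it is.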